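Look first at what sits on the reacting atoms in `C[C:7]#[N+:2][O-:9].CN=[C:6]=[O:4]>>C/N=[c:6]1/[o:9][n:2][c:7](C)[o:4]1`. In `C[C:7]#[N+:2][O-:9]`, C7 carries a methyl group and has a triple bond to N2. N2 bears the formal plus charge, and O9, bonded to it, bears the formal minus charge. In `CN=[C:6]=[O:4]`, C6 has a double bond to O4 and a second double bond to the nitrogen that carries the other methyl group. Only one methyl group is on an atom that gains a new bond, but each stands right next to the action: one on C7 itself, the other one atom away from C6.

Two bonds form, C7-O4 and O9-C6. The O4-C6 bond drops to a single bond, and the C7-N2 triple bond drops to a double bond. The product keeps its nitrogen outside the new ring, still double-bonded to C6 and still carrying its methyl group, and the ring runs through C6, O9, N2, C7 and O4.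

The step drawn here, read from left to right, is a 1,3-dipolar cycloaddition of a nitrile oxide to an isocyanate. This way round at the carbon-oxygen double bond is computed here as a rival to the others; whether partners of these two kinds take it in an experiment is not said here.

The saddle point and the minima on both sides were optimised at B3LYP-D3(BJ)/def2-SVP, and at the saddle point the reacting atoms form a ring of five atoms. Those same structures then served for single points at M06-2X/6-31G(d) and at ωB97M-V/def2-TZVP. Any barrier I quote for this step has to come with its level attached. What does each of these two levels do to the barrier, and how high is it at each one?

One convention comes before any energy: barriers are counted from the separated molecules; unless something else is named they are given in electronic energy, in the gas phase, at B3LYP-D3(BJ)/def2-SVP. Taking the levels in turn, in electronic energy in the gas phase, the change from B3LYP-D3(BJ)/def2-SVP to M06-2X/6-31G(d)//B3LYP-D3(BJ)/def2-SVP lowers the barrier, counted from the separated molecules, by 1.7 kcal/mol. For the second single point, in electronic energy in the gas phase, the change from B3LYP-D3(BJ)/def2-SVP to ωB97M-V/def2-TZVP//B3LYP-D3(BJ)/def2-SVP lowers the barrier, counted from the separated molecules, by 2.7 kcal/mol.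

As for the heights themselves, on the geometries optimised at B3LYP-D3(BJ)/def2-SVP, the saddle point's and those of the minima on both sides, the barrier in electronic energy above the separated molecules in the gas phase comes to 28.0 kcal/mol at B3LYP-D3(BJ)/def2-SVP, 26.3 kcal/mol at M06-2X/6-31G(d) and 25.3 kcal/mol at ωB97M-V/def2-TZVP.

Now the other end of the step: what do the two partners give up on becoming `C/N=c1/onc(C)o1`? On the structures of the geometry's own level, the step comes to a -22.0 kcal/mol reaction energy in electronic energy between the separate, relaxed molecules of the two sides at B3LYP-D3(BJ)/def2-SVP in the gas phase. The first single point puts it at a -34.8 kcal/mol reaction energy in electronic energy between the separate, relaxed molecules of the two sides at M06-2X/6-31G(d)//B3LYP-D3(BJ)/def2-SVP in the gas phase. The second single point gives a -31.1 kcal/mol reaction energy in electronic energy between the separate, relaxed molecules of the two sides at ωB97M-V/def2-TZVP//B3LYP-D3(BJ)/def2-SVP in the gas phase.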